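In `COc1cccc(/[N:7]=[CH:9]/[CH:8]=[CH:3]\[O:4][C:2](C)=O)c1>>COc1cccc([N:7](/[CH:9]=[CH:8]\[CH:3]=[O:4])[C:2](C)=O)c1`, N7-C2 forms. In the same step, O4-C2 breaks. The step drawn here, read from left to right, is a 1,5-shift of an acyl group from oxygen to nitrogen. The reactant is an open chain with a benzene ring at one end. That ring carries a methoxy group meta to the ring carbon bonded to N7. N7 is joined by a double bond to C9, which bears one hydrogen. C9 is bonded by a single bond to C8, and C8 is joined by a double bond to C3; each of these two carbons also bears one hydrogen. C3 carries O4, the oxygen of an ester. O4 is bonded to C2, the carbonyl carbon of an acetyl group, and C2 also bears a methyl group and a doubly bonded oxygen that has no label. As drawn, the N7-C9 double bond has the benzene ring and C8 on opposite sides, and the C8-C3 double bond has C9 and O4 on the same side. No atom in the reactant carries a formal charge. The methyl group and the carbonyl oxygen stay on C2 in the product. Between O4 and N7 lie C3, C8 and C9. Along this chain, C3-O4 rises to a double bond, C8-C3 drops to a single bond, C9-C8 rises to a double bond and N7-C9 drops to a single bond. In the product, N7 is an amide nitrogen bearing the benzene ring, the acetyl group and C9. C3 and O4 form an aldehyde group, and the new C9-C8 double bond has N7 and C3 on the same side. Geometries from B3LYP-D3(BJ)/def2-SVP; on them electronic energies in the gas phase, barriers from the reactant at its lowest located minimum. This step's barrier is 16.5 kcal/mol at M06-2X/def2-TZVP and 14.7 kcal/mol at ωB97M-V/def2-TZVP: it moves by -1.8 kcal/mol. Its class, 96 steps computed alike, has a median of -0.8 kcal/mol for that change, with eight of ten from -1.8 kcal/mol to -0.5 kcal/mol: this step lies at the lower edge of that span. In eight of ten or more of these steps the class's median, added to the barrier at M06-2X/def2-TZVP, gave the barrier at ωB97M-V/def2-TZVP to within 1.0 kcal/mol: on a next step of the class computed alike allow for that much. For this step the sum is 15.7 kcal/mol and the barrier at ωB97M-V/def2-TZVP 14.7 kcal/mol: 1.0 kcal/mol apart, within the allowance; without the median added the miss is 1.8 kcal/mol; this step is one of the 96 steps counted.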